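Begin with what the forecaster could see and what it could not. It had the structures, the list of bonds that change, the level and the question, and it had no number from the calculation: no energy, no length, no bond order. Start where it started, with the reaction as drawn: `CO[C@H:9]([CH:4]=[O:8])[CH3:3]>>[O+:8]#[C-:4].CO[CH:9]=[CH2:3].[H][H]`.

What can you read off? C9 carries the methoxy group, the methyl carbon C3 and the aldehyde carbon C4, and C4 holds H4 and O8. Three bonds break: C4-H4, C3-H3 and C9-C4. One bond forms, H3-H4. The fragments are carbon monoxide from C4 and O8, dihydrogen from H4 and H3, and the alkene in which C9-C3 is a double bond, with the methoxy group still on C9.

What would such a step cost? The forecaster reasoned that all of this would happen in one event, a fragmentation expelling three fragments at once. It argued that the step would have to pay for two strong carbon-hydrogen bonds and a carbon-carbon bond, with only the hydrogen-hydrogen bond, the carbon-oxygen triple bond and the new carbon-carbon pi bond in return. It thought the methoxy group on C9 should help somewhat, with an oxygen lone pair conjugating into the developing pi system. Even so, it expected a barrier beyond those of ordinary organic steps.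

And the geometry? The forecaster reasoned that the H3-H4 contact would already be fairly short at the transition state. It expected C4-H4 to be stretched but not yet gone. It concluded that the transition state would be central, roughly midway between reactant and products.

Now to the calculation. How high is the climb? The level is M06-2X/def2-TZVP//B3LYP-D3(BJ)/def2-SVP in the gas phase and the energies are given in electronic energy, unless something else is named; a barrier is counted from the minimum at the reactant end of the path. For this fragmentation the calculation arrives at a barrier in electronic energy above the minimum at the reactant end of the path at M06-2X/def2-TZVP//B3LYP-D3(BJ)/def2-SVP in the gas phase that comes to 77.7 kcal/mol. The blind forecast of 72.0 kcal/mol for the barrier in electronic energy above the minimum at the reactant end of the path at M06-2X/def2-TZVP//B3LYP-D3(BJ)/def2-SVP in the gas phase came out 5.7 kcal/mol too low. Across the whole step it has a reaction energy of 35.2 kcal/mol in electronic energy between the minima at the two ends of the path at M06-2X/def2-TZVP//B3LYP-D3(BJ)/def2-SVP in the gas phase. The path has a single stage.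

Which geometry goes with that barrier? Take the two hydrogens that meet. Dihydrogen departs with H3-H4 at 0.76 Å at the product end of the path. The optimised structure has H3-H4 at 0.96 Å at the transition state. The forecast of 1.00 Å for H3-H4 came out 0.04 Å too long, which counts as a hit.

Now look at the bond that H4 leaves. You begin with C4-H4 at 1.13 Å at the reactant end of the path and arrive at C4-H4 at 1.57 Å at the transition state. The forecast of 1.45 Å for C4-H4 came out 0.12 Å too short.

What about the other two breaking bonds? The methyl side has C3-H3 at 1.10 Å at the reactant end of the path and then C3-H3 at 1.48 Å at the transition state. The carbon skeleton has C9-C4 at 1.53 Å at the reactant end of the path and then C9-C4 at 2.24 Å at the transition state. Along the path C4-H4 and C3-H3 change together.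

How far have the bonds come at the saddle point? The charges are IAO charges and the bond orders are of Wiberg's kind, in the IAO basis, at B3LYP-D3(BJ)/def2-SVP. The two bonds that gain order appear as C4-O8 with a bond order of 2.26 at the transition state and C9-C3 with a bond order of 1.42. On the hydrogens, the calculation has a charge of 0.08 e on H4 at the reactant end of the path and then a charge of -0.02 e on H4 at the transition state. The partner hydrogen has a charge of 0.14 e on H3 at the reactant end of the path and then a charge of 0.06 e on H3 at the transition state. On average the four forming and breaking bonds stand at 58% of their change in bond order. The blind forecast that the transition state would be central holds: the transition state is central.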